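How high is the barrier of this step, `Br[C:2]#[N+:9][O-:3].CC(C)C(=O)[CH:8]=[CH2:7]>>CC(C)C(=O)[C@@H:8]1[O:3][N:9]=[C:2](Br)[CH2:7]1`, and how far does it differ from one setting of the calculation to another?

Two bonds have to be made, C2-C7 and O3-C8. No bond is drawn as breaking outright, but C2-N9 drops to a double bond and C7-C8 drops to a single bond. Let us take it slowly and see where each of these atoms sits, one partner at a time.

In `[O-:3][N+:9]#[C:2]Br`, C2 carries the bromine and is joined by a triple bond to N9. N9 bears a formal plus charge and is joined to O3, which bears a formal minus charge. The two ends of that short chain, C2 and O3, are the atoms that take on new partners.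

In `[CH2:7]=[CH:8]C(=O)C(C)C`, the double bond runs between C7, a methylene end, and C8, which carries the carbonyl group. The carbonyl carbon in turn bears an isopropyl group.

Now pair the ends. C2 bonds to the methylene end C7, and O3 bonds to C8, the carbon that holds the carbonyl group.

Walk round the product, `CC(C)C(=O)[C@H:8]1[CH2:7][C:2](Br)=[N:9][O:3]1`, atom by atom: from C8 to O3, from O3 to N9, from N9 to C2, from C2 to C7, and from C7 back to C8. That makes a five-membered ring. The bromine is still on C2, the carbonyl group is still on C8, and C8 is now a stereocentre. The formal charges of the drawn reactant are gone.

Between these two ends lies the transition state, where the reacting atoms form a ring of five atoms, and the calculation describes the carbonyl group on C8 as s-cis to the reacting C7-C8 double bond. The transition state's height is the next thing to settle.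

Energies are electronic, at B3LYP-D3(BJ)/def2-SVP; the barrier is counted from the complex of the two partners; each number in a solvent rests on single points at the gas-phase geometries and is set against the gas phase; 0.5 kcal/mol or less counts as about the same.

For this saddle point the calculation finds a barrier of 8.8 kcal/mol in the gas phase.

The conductor-like model lowers the barrier by 0.1 kcal/mol in acetonitrile and leaves it unchanged to the tenth of a kcal/mol in toluene: both count as about the same as in the gas phase.

SMD lowers the barrier by 0.8 kcal/mol in acetonitrile and lowers it by 0.5 kcal/mol in toluene: the second counts as about the same as in the gas phase.

For acetonitrile SMD leaves the barrier 0.7 kcal/mol below the conductor-like model's, the larger of the two gaps between the models.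

By charge is meant the IAO charge.

The labelled atoms are C2, N9 and O3 of `[O-:3][N+:9]#[C:2]Br` and C7 and C8 of `[CH2:7]=[CH:8]C(=O)C(C)C`: at them C2-C7 and O3-C8 form, C2-N9 drops to a double bond, C7-C8 drops to a single bond, and O3-N9 is drawn single on both sides.

The labelled atoms bear 0.20 e less charge, whatever its sign, at the transition state than at the reactant end of the path.

In every 100 steps computed alike whose labelled atoms bear over 0.10 e less charge, signs aside, at the transition state, acetonitrile in the conductor-like model lowers the barrier in 31, raises it in 31 and leaves it about the same in 38: this step belongs to the 38 with about the same barrier; in SMD acetonitrile lowers this step's barrier.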